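`CC(=O)O/[CH:2]=[CH:6]/[CH:1]=[CH2:7].N#C/[CH:8]=[CH:5]/Cl`

Two bonds have to be made: C7-C5 forms and C2-C8 forms. Nothing is broken outright. C7-C1 drops to a single bond, C6-C2 drops to a single bond, C5-C8 drops to a single bond, and C1-C6 rises to a double bond.

Who brings which atoms? The diene `CC(=O)O/[CH:2]=[CH:6]/[CH:1]=[CH2:7]` carries an acetoxy group on C2 and ends in the methylene carbon C7. The alkene `N#C/[CH:8]=[CH:5]/Cl` has the cyano group on C8 and chlorine on C5. So the substituted end of the diene meets the carbon with the cyano group, and the methylene end meets the carbon with chlorine.

What comes of it? The product `CC(=O)O[C@@H:2]1[CH:6]=[CH:1][CH2:7][C@H:5](Cl)[C@H:8]1C#N` is a cyclohexene in which the acetoxy, cyano and chloro groups stand on three neighbouring carbons, C2, C8 and C5.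

What does the saddle point look like? Its reacting atoms form a ring of six atoms, and the approach is exo. The saddle point and the minima on both sides were optimised at B3LYP-D3(BJ)/def2-SVP in the gas phase; the two other levels are single points on those structures.

How is the energy counted? Here what follows is electronic energy at B3LYP-D3(BJ)/def2-SVP in the gas phase wherever nothing else is named, with each barrier counted from the separated molecules.

What is open, then? How does the barrier of this step differ when another level evaluates the same structures, in which direction, and by how many units?

What does the change to the second level do? In the calculation, set against B3LYP-D3(BJ)/def2-SVP, M06-2X/def2-TZVP//B3LYP-D3(BJ)/def2-SVP raises the barrier, counted from the separated molecules, by 6.4 kcal/mol, both in electronic energy in the gas phase.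

And the change to the third level? Here, set against B3LYP-D3(BJ)/def2-SVP, ωB97X-D/6-311+G(d,p)//B3LYP-D3(BJ)/def2-SVP raises the barrier, counted from the separated molecules, by 6.1 kcal/mol, both in electronic energy in the gas phase.

How high is the barrier itself in each case? With the levels in the same order, the barrier in electronic energy above the separated molecules in the gas phase, always with the saddle point and the minima on both sides as optimised at B3LYP-D3(BJ)/def2-SVP, comes to 13.3 kcal/mol at B3LYP-D3(BJ)/def2-SVP, 19.6 kcal/mol at M06-2X/def2-TZVP and 19.3 kcal/mol at ωB97X-D/6-311+G(d,p).

What of the reaction energy at the geometry's own level? The computed result is a -43.7 kcal/mol reaction energy in electronic energy between the separate, relaxed molecules of the two sides at B3LYP-D3(BJ)/def2-SVP in the gas phase.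

At the second level? The single points yield a -44.1 kcal/mol reaction energy in electronic energy between the separate, relaxed molecules of the two sides at M06-2X/def2-TZVP//B3LYP-D3(BJ)/def2-SVP in the gas phase.

At the third level? For the ring closure the calculation finds a -48.0 kcal/mol reaction energy in electronic energy between the separate, relaxed molecules of the two sides at ωB97X-D/6-311+G(d,p)//B3LYP-D3(BJ)/def2-SVP in the gas phase.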